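`[O-][n+]1c[cH:1][c:7]2c(nc(C3CCNCC3)[cH:8][c:2]2-[c:5]2[c:4]([F:3])cc(F)c[cH:9]2)c1-c1c(Cl)cccc1Cl`

The bond C2-C5 is my moving part. It is a single bond between two aromatic units, and everything I care about turns around it. `[O-][n+]1c[cH:1][c:7]2c(nc(C3CCNCC3)[cH:8][c:2]2-[c:5]2[c:4]([F:3])cc(F)c[cH:9]2)c1-c1c(Cl)cccc1Cl` On one end sits a fused pair of six-membered rings, each holding one ring nitrogen. One of those nitrogens carries an oxygen, and the carbon beside it bears a phenyl ring with two chlorines. The other ring carries a piperidine through a ring carbon. On the far end of the bond sits a phenyl ring with two fluorines. Start and end share one drawing. What kind of motion is this? The step is the passage of two joined aromatic rings through one plane. I take my figures from one place. The origin of the energies and geometries is OrbMol v2 (a neural network potential). Now I look at the atoms around the bond. Of the four atoms beside the axis, C7 belongs to a fused ring, C8 bears a hydrogen, C4 bears a fluorine and C9 bears a hydrogen. H1 sits on the ring carbon bonded to C7, and H8 sits on C8. Which atoms have to meet on the way through? Going through the plane brings C7 past C9 and C8 past C4. The drawing gives me no angles. How far do the ring planes swing? At the top of the barrier the angle between the two ring planes comes to 8°; it is about 60° in the starting form and about 60° in the final form. At the top of the barrier the torsion angle C7-C2-C5-C4 comes to 170°. Which contact is tightest at each edge? Where C7 passes C9, the nearest approach is H1···H9 at 1.62 Å. Where C8 passes C4, H8···F3 closes to 1.95 Å at the top of the barrier. Does the molecule give way at the bond itself? C2-C5 is 1.48 Å in the starting form, 1.51 Å at the top of the barrier and 1.48 Å in the final form. Does the aryl ring lean at C5? The angle C2-C5-C9 moves from 121° in the starting form to 124° at the top of the barrier and to 121° in the final form. That settles the shape at all three points. The potential approximates ωB97M-V in def2-TZVPD. Now comes my last pair of questions: how tall is the climb, and does either form sit lower? The zero is the starting minimum, in gas-phase electronic energy, unless noted. I read a climb of 14.3 kcal/mol in electronic energy to the saddle point, and beside it a barrier of 15.2 kcal/mol in free energy at 298 K, Grimme's treatment of low modes. The path began from one initial conformer. End minus start is 0.0 kcal/mol in electronic energy, too little to call one the lower. The free energy of the step at 298 K comes to 0.0 kcal/mol. One limit stays on my page. Only this passage was computed, not the one that brings C7 past C4.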